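Student: If somebody looks only at the drawn structures of this ring opening, how high a barrier and what kind of transition state do they arrive at, and how does that compare with the calculation?

Tutor: Let us begin with what the forecaster could see. It had the drawn structures, the list of bonds that change, the level of theory and the medium. It had no energy, no length and no bond order from the calculation. The starting molecule is `C1COC([C@H:2]2[O:1][O:6][O:8][CH2:4]2)O1`. It holds a five-membered ring with three adjacent oxygen atoms, O1, O6 and O8, and two carbon atoms, C2 and C4. C2 also carries a second five-membered ring, a cyclic acetal, which takes no part in the change. In this step C2-C4 breaks and O6-O8 breaks. Two fragments come out of that: `[O:8]=[CH2:4]`, built from C4 and O8, and `C1COC(/[CH:2]=[O+:1]\[O-:6])O1`, in which C2, O1 and O6 stay joined and the drawn formal charges sit on O1 and O6.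

Now the reasoning. The forecaster thought of the oxygen-oxygen bond as the weak link of the ring, and it reasoned that this bond should be strongly stretched at the transition state. The forecaster pictured the carbon-carbon bond as a normal single bond, which should be stretched to a smaller extent there. On the position of the transition state, the forecaster argued that the step should cost energy, since a charge-separated fragment is made. The forecaster concluded that the transition state would therefore be late. For the barrier, the forecaster mistakenly assumed that the acetal carbon on C2, which is in fact inductively electron-withdrawing, would donate into the fragment growing there, and so expected it to bring the barrier down somewhat. The forecaster judged that a weak bond and the opening of the ring would keep the climb small against the cost of the charged fragment.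

Then the calculation, starting with geometry. In the starting ring the optimised structure has C2-C4 at 1.56 Å at the reactant end of the path and O6-O8 at 1.43 Å. The saddle point is marked by a single imaginary frequency of 421i cm-1. There the carbon-carbon distance comes out as C2-C4 at 1.92 Å at the transition state. For this bond, the forecast of 1.98 Å for C2-C4 was 0.06 Å too long, which counts as a hit. The oxygen-oxygen distance is found as O6-O8 at 2.16 Å. The forecast of 2.20 Å for O6-O8 was 0.04 Å too long, which counts as a hit.

The next question is how far each bond has come. A word on definitions is needed here: bond orders are Wiberg bond orders in the IAO basis and charges are IAO charges, at B3LYP-D3(BJ)/def2-SVP. By that count, C2-C4 has made 50% of its change in bond order at the transition state, and O6-O8 has made 69% of its change in bond order. The two bonds that gain order appear with a C2-O1 bond order of 1.20 and an O8-C4 bond order of 1.53. Averaged over the breaking pair, the two breaking bonds have made 59% of their change in bond order on average. As to where the saddle point lies along the path: the blind forecast that the transition state would be late does not hold: the transition state is central.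

Last comes the energy, and it needs its convention: energies are given in electronic energy at ωB97X-D/def2-TZVP//B3LYP-D3(BJ)/def2-SVP in the gas phase, unless something else is named, and a barrier is counted from the minimum at the reactant end of the path. The two ends of the path are separated by a reaction energy of 7.2 kcal/mol in electronic energy between the minima at the two ends of the path at ωB97X-D/def2-TZVP//B3LYP-D3(BJ)/def2-SVP in the gas phase. The climb to the saddle point comes out as a 26.5 kcal/mol barrier in electronic energy above the minimum at the reactant end of the path at ωB97X-D/def2-TZVP//B3LYP-D3(BJ)/def2-SVP in the gas phase. Set against that number, the blind forecast of 16.0 kcal/mol for the barrier in electronic energy above the minimum at the reactant end of the path at ωB97X-D/def2-TZVP//B3LYP-D3(BJ)/def2-SVP in the gas phase was 10.5 kcal/mol too low.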